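`O=C(c1ccc[c:3]([N:6]=[N+:5]=[N-:1])[n:8]1)C(F)(F)F`

One bond has to be made in this step, N8-N1, and none has to be broken as drawn. The whole change takes place inside one molecule, `[N-]=[N+]=Nc1cccc(C(=O)C(F)(F)F)n1`, a pyridine ring that carries two substituents. In the labelled form, `O=C(c1ccc[c:3]([N:6]=[N+:5]=[N-:1])[n:8]1)C(F)(F)F`, N8 is the ring nitrogen and C3 is the ring carbon directly bonded to it. C3 bears the azide group, attached through N6, with N5 as the central nitrogen of the group and N1 as its terminal nitrogen. As drawn, N5 has a formal positive charge and N1 a formal negative charge. The atoms N8, C3, N6, N5 and N1 thus make up an open chain, and the reaction joins its two ends: N8-N1 forms between the ring nitrogen and the terminal nitrogen of the azide group. In the same step, C3-N6 gains double-bond character.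

The second substituent stands on the ring carbon at the other side of N8. It is a trifluoroacetyl group, whose carbonyl carbon is bonded to the ring and to a trifluoromethyl group. Both ring neighbours of N8 therefore carry a substituent, and the remaining three ring carbons each carry a hydrogen.

The product is `O=C(c1cccc2nnnn12)C(F)(F)F`, labelled `O=C(c1ccc[c:3]2[n:6][n:5][n:1][n:8]12)C(F)(F)F`, and it is drawn without formal charges. It has two fused rings. The six-membered ring of the pyridine remains, and a new five-membered ring of four nitrogens and one carbon is attached to it. The two rings share C3 and N8. N8 now has three ring bonds, to C3, to N1 and to the carbon that bears the trifluoroacetyl group. That group stays on its original carbon, which in the product stands next to the shared nitrogen N8.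

40 reactions that we have computed ourselves make up a card of this reaction's class: each, as drawn, an azide-tetrazole ring closure, each with a path that joins its two ends; all of them start from a 2-azidopyridine with a group at position 6. A barrier counts from the minimum at the reactant end of the path; all energies are electronic, at ωB97M-V/def2-TZVP//B3LYP-D3(BJ)/def2-SVP in the gas phase. From 19.6 kcal/mol to 22.3 kcal/mol run the middle eight tenths of the card's barriers; the median of all is 20.2 kcal/mol. Tried on its own members, each left out in turn, the median of the others misses the calculated barrier by 0.9 kcal/mol on the mean; 88% of these estimates lie within two kcal/mol. Made without this reaction, the estimate is 20.2 kcal/mol. Its calculated barrier is 22.9 kcal/mol. Among the card's barriers this one lies over the upper end of the span that holds eight of ten. The estimate missed by 2.7 kcal/mol, too low; that is larger than the card's mean error of 0.9 kcal/mol. At the saddle point, N8-N1: between 1.89 Å and 1.98 Å in eight of ten of the card's reactions, 1.96 Å by the card's estimate, 1.89 Å in the calculation. The saddle point is central, judged by how far the bond changes have come.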